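Which bonds have to be made and broken in this reaction: `[CH:2]#[N+:1][NH-:3].CC(C)/[CH:5]=[CH:7]/[N+](=O)[O-]>>CC(C)[C@@H:5]1[CH:2]=[N:1][NH:3][C@H:7]1[N+](=O)[O-]`? The step drawn here, read from left to right, is a 1,3-dipolar cycloaddition of a nitrile imine to an alkene. You have two bonds to make, C2-C5 and N3-C7, and the drawing marks none as broken. What do you lose, then? C5-C7, the double bond of the alkene, drops to a single bond, and C2-N1, drawn triple on the left, stands as a double bond on the right. What are the two molecules you start from? One is the nitrile imine: C2 carries one hydrogen, N1 carries the formal positive charge, and N3 carries one hydrogen and the formal negative charge. The other is a nitroalkene: C5 carries an isopropyl group and one hydrogen, and C7 carries a nitro group and one hydrogen. And the right-hand side? You have one molecule there, with a five-membered ring that you read as C5, C2, N1, N3, C7 and back to C5. The formal charges on N1 and N3 are gone. C5 and C7 are stereocentres, each drawn with a defined configuration. Electronic energies in the gas phase are used throughout; reaction energies are differences between the separate, relaxed molecules of the two sides; one set of geometries, optimised at B3LYP-D3(BJ)/def2-SVP, serves both levels. At M06-2X/def2-TZVP this step's reaction energy is -67.7 kcal/mol; at ωB97M-V/def2-TZVP it is -71.3 kcal/mol; the shift is -3.6 kcal/mol. Among the 323 steps counted for this class, the median shift is -3.4 kcal/mol and eight of ten fall between -4.1 kcal/mol and -2.9 kcal/mol; this step, one of those counted, lies inside that span. For a further step in this class, the class's rule gives that step's reaction energy at ωB97M-V/def2-TZVP as the one at M06-2X/def2-TZVP less 3.4 kcal/mol; 0.7 kcal/mol is the margin, as far as that span reaches from the median; the margin tells how well the one level can stand in for the other in this class, not how accurate either is. Applied to this step, the rule turns -67.7 kcal/mol into -71.1 kcal/mol (less 3.4 kcal/mol), where ωB97M-V/def2-TZVP gives -71.3 kcal/mol, a gap of 0.2 kcal/mol, inside the margin.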